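Which bonds have to be made and broken in `CCC[C:4](=[O:5])[N-:3][N+:1]#[C:2]c1ccccc1>>CCC[c:4]1[o:5][c:2](-c2ccccc2)[n:1][n:3]1`? As drawn, from left to right, this step is a ring closure of an N-acyl nitrile imine to a 1,3,4-oxadiazole. Start with the list. One bond forms, C2-O5, and no bond breaks outright. Three others change their order: C4-O5 drops to a single bond, N3-C4 rises to a double bond, and C2-N1 drops from a triple to a double bond.

Now take the reactant atom by atom. What sits at C4? It is the carbonyl carbon: it carries O5 through a double bond, a propyl chain, and N3 through a single bond. N3 bears the formal negative charge and has two neighbours, C4 and N1. N1 bears the formal positive charge and is triple-bonded to C2. And C2? It has N1 on one side and a phenyl ring on the other. The reacting atoms therefore form an open chain of five, O5, C4, N3, N1, C2, with O5 at one end and C2 at the other. Where does the new bond go? It joins those two ends.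

What is new in the product, `CCC[c:4]1[n:3][n:1][c:2](-c2ccccc2)[o:5]1`? A five-membered ring closed by C2-O5, with O5, C2, N1, N3 and C4 as its atoms. The formal charges on N1 and N3 are gone. C2 now bears O5 and N1 in the ring and the phenyl ring outside it, and C4 bears O5 and N3 in the ring and the propyl chain outside it.

Counted from the reactant at its lowest located minimum: electronic energies, gas phase, geometries from B3LYP-D3(BJ)/def2-SVP throughout. Between B3LYP-D3(BJ)/def2-SVP and ωB97M-V/def2-TZVP this step's barrier moves by -1.3 kcal/mol: from 6.8 kcal/mol to 5.5 kcal/mol. For that change the class's median is -1.6 kcal/mol over 97 steps computed alike; eight of ten lie between -2.3 kcal/mol and -1.4 kcal/mol; this step lies over the upper end of that span. A next step of this class computed alike: its barrier at B3LYP-D3(BJ)/def2-SVP plus the class's median, give or take 0.7 kcal/mol, is what to expect at ωB97M-V/def2-TZVP: it held in eight of ten or more of these steps. For this step the sum is 5.2 kcal/mol and the barrier at ωB97M-V/def2-TZVP 5.5 kcal/mol: 0.3 kcal/mol apart, within the allowance; that allowance is the span's longer side: a step can lie beyond the nearer end of the span and within the allowance; without the median added the miss is 1.3 kcal/mol; this step is itself among the 97 steps counted.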